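`Clc1ccc([C:8]2=[CH:2][C@H:5]3O[C@@H:6]2[CH:1]=[CH:4]3)cc1`

A chlorophenyl group sits on C8, with its chlorine para to that attachment; C2, the other end of the C8-C2 double bond, carries only hydrogen. C5 and C6 are the bridgeheads of the bicycle. Each bears one hydrogen and each is bonded to the bridging oxygen. C5 is bonded to C2 and C6 to C8, and another bridge between them is the C4-C1 double bond. As drawn, the step is `Clc1ccc([C:8]2=[CH:2][C@H:5]3O[C@@H:6]2[CH:1]=[CH:4]3)cc1>>Clc1ccc([C:8]#[CH:2])cc1.o1[cH:5][cH:4][cH:1][cH:6]1`. As drawn, from left to right, this step is a retro-Diels-Alder loss of an alkyne from a 7-oxanorbornadiene to a furan. Two bonds break, C5-C2 and C6-C8. C5, C4, C1, C6 and the oxygen make up the furan ring, and C8 with C2 makes up the alkyne that keeps the chlorophenyl group.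

The forecaster reasoned that loss of the bridge should recover the stabilisation of the furan ring, while two sigma bonds would be given up for two additional pi bonds. It judged, mistakenly, that the furan ring should give up only part of its stabilisation on addition to the alkyne, when in fact the ring loses its aromaticity entirely. The forecaster expected the step as drawn to be uphill on balance, and it reasoned that the barrier should equal the barrier of the addition plus that energy cost.

How high is the climb, and where does it lead? Unless something else is named, an energy here is an electronic energy at ωB97M-V/def2-TZVP on geometries from B3LYP-D3(BJ)/def2-SVP in the gas phase, and a barrier is counted from the reactant at its lowest located minimum. The calculation finds a barrier in electronic energy above the reactant at its lowest located minimum at ωB97M-V/def2-TZVP//B3LYP-D3(BJ)/def2-SVP in the gas phase that comes to 41.8 kcal/mol. On the height of the saddle point, the blind forecast of 31.0 kcal/mol for the barrier in electronic energy above the reactant at its lowest located minimum at ωB97M-V/def2-TZVP//B3LYP-D3(BJ)/def2-SVP in the gas phase lies 10.8 kcal/mol under the calculated value.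

Other levels can be applied to the same structures. Keeping the structures of the saddle point and of the minima on both sides as B3LYP-D3(BJ)/def2-SVP gave them, the barrier in electronic energy above the reactant at its lowest located minimum in the gas phase is 35.3 kcal/mol at B3LYP-D3(BJ)/def2-SVP, 35.9 kcal/mol at B3LYP/6-31G(d), 38.1 kcal/mol at M06-2X/6-311+G(d,p), 39.5 kcal/mol at PBE0-D3(BJ)/def2-TZVP and 41.8 kcal/mol at ωB97M-V/def2-TZVP. The shifts against the geometry's own level come next. In electronic energy in the gas phase, the change from B3LYP-D3(BJ)/def2-SVP to B3LYP/6-31G(d)//B3LYP-D3(BJ)/def2-SVP moves the barrier, counted from the reactant at its lowest located minimum, by 0.6 kcal/mol, which counts as about the same. In electronic energy in the gas phase, the change from B3LYP-D3(BJ)/def2-SVP to M06-2X/6-311+G(d,p)//B3LYP-D3(BJ)/def2-SVP raises the barrier, counted from the reactant at its lowest located minimum, by 2.8 kcal/mol. In electronic energy in the gas phase, the change from B3LYP-D3(BJ)/def2-SVP to PBE0-D3(BJ)/def2-TZVP//B3LYP-D3(BJ)/def2-SVP raises the barrier, counted from the reactant at its lowest located minimum, by 4.2 kcal/mol.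

Solvent comes last, with two continuum models for each of two media. Going from the gas phase to a conductor-like polarizable continuum model of acetonitrile at B3LYP-D3(BJ)/def2-SVP, in electronic energy, moves the barrier, counted from the reactant at its lowest located minimum, by 1.0 kcal/mol, which counts as about the same, and going from the gas phase to the SMD (solvation model based on density) continuum model of acetonitrile at B3LYP-D3(BJ)/def2-SVP, in electronic energy, raises the barrier, counted from the reactant at its lowest located minimum, by 1.4 kcal/mol. Going from the gas phase to a conductor-like polarizable continuum model of toluene at B3LYP-D3(BJ)/def2-SVP, in electronic energy, moves the barrier, counted from the reactant at its lowest located minimum, by 0.5 kcal/mol, which counts as about the same, and going from the gas phase to the SMD (solvation model based on density) continuum model of toluene at B3LYP-D3(BJ)/def2-SVP, in electronic energy, moves the barrier, counted from the reactant at its lowest located minimum, by 0.9 kcal/mol, which counts as about the same.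

The path ends at a 9.4 kcal/mol reaction energy in electronic energy between the minima at the two ends of the path at ωB97M-V/def2-TZVP//B3LYP-D3(BJ)/def2-SVP in the gas phase. The same two minima carry a 6.0 kcal/mol reaction energy in electronic energy between the minima at the two ends of the path at B3LYP-D3(BJ)/def2-SVP in the gas phase. Separation of furan and the alkyne yields a 14.0 kcal/mol reaction energy in electronic energy between the separate, relaxed molecules of the two sides at ωB97M-V/def2-TZVP//B3LYP-D3(BJ)/def2-SVP in the gas phase. The blind forecast of 8.0 kcal/mol for the reaction energy in electronic energy between the separate, relaxed molecules of the two sides at ωB97M-V/def2-TZVP//B3LYP-D3(BJ)/def2-SVP in the gas phase lies 6.0 kcal/mol under the calculated value.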